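`C[CH2:4][OH:6].FC(F)(F)[C:8](C1OCCO1)=[O:3]>>C[CH:4]=[O:6].FC(F)(F)[C@H:8](C1OCCO1)[OH:3]`

`C[CH2:4][OH:6].FC(F)(F)[C:8](c1ccoc1)=[O:3]>>C[CH:4]=[O:6].FC(F)(F)[C@H:8](c1ccoc1)[OH:3]`

Read from left to right, both reactions drawn here are of one class: each is an uncatalysed transfer of two hydrogens from an alcohol to a carbonyl group.

The single change between the two structures lies in the ring on the ketone. The 1,3-dioxolan-2-yl member carries a saturated five-membered ring with two oxygens, joined to C8 through the ring carbon between those oxygens. The 3-furyl member carries a furan ring, five-membered with one oxygen, joined to C8 through a ring carbon one atom removed from that oxygen. The changed group sits directly on C8, an atom that gains a bond, and none of its ring atoms is a reacting atom. The alcohol in both reactions is ethanol, in which C4 bears O6 and H4, and O6 bears H6. The ketone has C8 double-bonded to O3 and also bears a trifluoromethyl group. In both reactions the bonds H4-C8 and H6-O3 form, and H4-C4 and O6-H6 break. C4-O6 rises to a double bond, and C8-O3 drops to a single bond. The products are acetaldehyde and a secondary alcohol in which C8 carries the former H4, the hydroxyl group made of O3 and the former H6, the trifluoromethyl group and the member's ring.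

The geometries come from B3LYP-D3(BJ)/def2-SVP for both levels; the zero of both barriers is the separated molecules; the barriers are told in electronic energy, in the gas phase; a gap is called only where it is larger than 1.0 kcal/mol.

At B3LYP-D3(BJ)/def2-SVP the barrier is 10.0 kcal/mol for the 1,3-dioxolan-2-yl member and 18.4 kcal/mol for the 3-furyl member; the 1,3-dioxolan-2-yl member's is the lower by 8.4 kcal/mol.

At ωB97M-V/def2-TZVP one finds a barrier of 20.1 kcal/mol for the 1,3-dioxolan-2-yl member and of 27.4 kcal/mol for the 3-furyl member: the two lie 7.3 kcal/mol apart, and the 1,3-dioxolan-2-yl member has the lower barrier.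

With the change of level the 1,3-dioxolan-2-yl member's barrier moves by +10.1 kcal/mol and the 3-furyl member's by +9.0 kcal/mol; the gap, the 3-furyl member's barrier less the 1,3-dioxolan-2-yl member's, goes from +8.4 kcal/mol to +7.3 kcal/mol: a move of 1.1 kcal/mol.

Over 250 counted pairs, made of 226 reactions of this class, by size, the median move is 9.1 kcal/mol for a barrier and 0.4 kcal/mol for a gap, and eight gaps of ten move by 0.8 kcal/mol or less; counted over the 136 pairs whose gap is called at B3LYP-D3(BJ)/def2-SVP: the same order at ωB97M-V/def2-TZVP in 101, the other order in none, too close to call in 35; the count holds this pair too.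

As for a further pair of this class, what the gap is at B3LYP-D3(BJ)/def2-SVP serves as the estimate at ωB97M-V/def2-TZVP, and 0.8 kcal/mol is what eight of ten keep within; a barrier by itself moves by 9.1 kcal/mol in the median, at least twice as far as a gap (0.4 kcal/mol); what is counted is how the change of level carries through a pair, not the error of either level.

For this pair the gap's move is 1.1 kcal/mol: beyond the 0.8 kcal/mol of eight in ten; and the order stands: the lower barrier is the 1,3-dioxolan-2-yl member's at B3LYP-D3(BJ)/def2-SVP and at ωB97M-V/def2-TZVP.

How often such an estimate holds was counted on some computed cases of the class; for further cases it may hold less often.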